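`C[O:5][C:2][CH2:7]C1OCCO1`

A: Start with what is drawn. C2 has two neighbours, the oxygen O5 and the carbon C7, and it carries no hydrogen. O5 is the oxygen of a methoxy group, which stands directly on C2.

B: And what sits on C7?

A: C7 carries two hydrogens, one of them H7, and its third neighbour is a ring carbon.

B: What kind of ring?

A: A five-membered ring with two oxygen atoms, attached through the carbon that lies between those oxygens.

B: Then write the step out.

A: Here it is, from left to right: `C[O:5][C:2][CH2:7]C1OCCO1>>C[O:5]/[CH:2]=[CH:7]/C1OCCO1`

B: What class of step is that?

A: The step drawn here, read from left to right, is a 1,2-shift of hydrogen in a singlet carbene.

B: Read the bonds off the drawing for me.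

A: H7-C2 forms and H7-C7 breaks. C7-C2 rises to a double bond. Three atoms carry the drawn change: H7, C7 and C2.

B: O5-C2 is drawn single on both sides, and the ring and the methyl group keep all their drawn bonds. On the right, C2 bears O5, the former H7 and C7, while C7 bears C2, its other hydrogen and the ring carbon. What stays open is the height of the climb and the place of the transition state on the path. What do your numbers refer to?

A: What follows is electronic energy at B3LYP-D3(BJ)/def2-SVP in the gas phase wherever nothing else is named, with each barrier counted from the minimum at the reactant end of the path. By bond order is meant the Wiberg bond order in the IAO basis, by charge the IAO charge.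

B: Then follow H7 along the path, from the reactant end.

A: Take H7 between C7 and C2: at 1% of the stretch of the path in which the bonds change the electronic energy at B3LYP-D3(BJ)/def2-SVP in the gas phase is 4.6 kcal/mol above the minimum at the reactant end of the path, with H7-C2 at 1.87 Å (bond order 0.06), H7-C7 at 1.12 Å (0.86).

B: Where does the transition state lie?

A: The transition state comes at 56% of the stretch of the path in which the bonds change. Judged by how far the bond changes have come, the transition state is central. The path runs in one stage.

B: How high is the barrier?

A: The calculation gives a barrier in electronic energy above the minimum at the reactant end of the path at B3LYP-D3(BJ)/def2-SVP in the gas phase that comes to 22.1 kcal/mol, and beside it stands a barrier in electronic energy above the minimum at the reactant end of the path at ωB97M-V/def2-TZVP//B3LYP-D3(BJ)/def2-SVP in the gas phase that comes to 23.2 kcal/mol.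

B: And where do H7-C2 and H7-C7 stand at the transition state?

A: At 56% of the stretch of the path in which the bonds change the electronic energy at B3LYP-D3(BJ)/def2-SVP in the gas phase is 22.1 kcal/mol above the minimum at the reactant end of the path, with H7-C2 at 1.32 Å (bond order 0.46), H7-C7 at 1.34 Å (0.44). At 56% of that stretch the path is not yet at its end: the energy there lies 72.6 kcal/mol above the minimum at the product end of the path. The step comes with a -50.5 kcal/mol reaction energy in electronic energy between the minima at the two ends of the path at B3LYP-D3(BJ)/def2-SVP in the gas phase.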